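What could the forecaster see, and what not? It saw the structures, the bonds that change, the level, the medium and what was asked, and it saw no number of the calculation. You can take the same seat. Here is the step: `C[C:6]([CH:4]=[CH2:3])(C)[O:5][c:1]1cc(c(-c2cc3cccc(O)c3cc2)[c:8]([cH:7]1)F)F>>c1c(O)c2c(cc(C3C(=C[C:1]([C@H:7]([CH2:3][CH:4]=[C:6](C)C)[C:8]=3F)=[O:5])F)cc2)cc1`.

What happens here is a Claisen shift of an allyl aryl ether.

Read the drawing with me. On the left, O5 joins the ring carbon C1 to C6, and C6 carries two methyl groups and the alkene unit of C4 and C3. C7, next to C1, bears a hydrogen, and C8, next to C7, bears a fluorine. Which bonds change? C3-C7 forms and C6-O5 breaks. On the right, O5-C1 becomes a double bond, C4-C6 gains double-bond character, and C3-C4, C1-C7 and C7-C8 each drop to a single bond.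

What would someone with only this drawing say about the barrier? The forecaster reasoned that the ring would give up its aromatic character, and it thought that this loss would be the main cost. The two methyl groups on C6 should weaken the bond to oxygen and stabilise cationic or radical character at C6. The forecaster concluded that these groups should bring the barrier down. It also reasoned that C6-O5 could stretch at small cost.

And the transition state? The forecaster expected both partial bonds there to be long. It reasoned that bond breaking would run ahead of bond formation. The forming C3-C7 bond should then be slightly longer than the breaking C6-O5 bond.

Now the calculation. How high is the climb?

The origin of both geometries and energies is OrbMol v2, a neural network potential. The scale is gas-phase electronic energy, from the starting minimum, except where stated.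

The reactant faces a 33.0 kcal/mol barrier. The blind guess of 29.0 kcal/mol for the barrier lies 4.0 kcal/mol under the calculated value. Turn to the energy balance: the step comes with a reaction energy of 6.6 kcal/mol, between the two end minima. The path started from one starting conformer.

How far have the bonds changed at the saddle point? The Wiberg bond orders come from GFN2-xTB. The two bonds drawn as forming and breaking come to a C3-C7 bond order of 0.31 at the saddle point and a C6-O5 bond order of 0.25. Around C1 and C7 the computation returns a C1-C7 bond order of 1.19, a C7-C8 bond order of 1.27 and an O5-C1 bond order of 1.46. The three-carbon chain shows a C4-C6 bond order of 1.39 and a C3-C4 bond order of 1.50.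

What about the lengths? For the breaking bond, the calculation shows a C6-O5 length of 1.45 Å at the path's reactant end and C6-O5 measuring 2.15 Å in the transition state. The forecast of 2.30 Å for C6-O5 is 0.15 Å longer than the calculated value. For the forming bond, the optimised structures give C3-C7 at 1.57 Å at the end of the path and C3-C7 measuring 2.20 Å at the transition state. The forecast of 2.40 Å for C3-C7 is 0.20 Å longer than the calculated value. The potential imitates ωB97M-V in def2-TZVPD. The energy of the saddle point was lowered by three tenths of a kcal/mol, to match DFT on steps of this kind.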